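Let us start with what sits on the reacting atoms as drawn. Our first partner is the diene `C1C[C:2](=[CH2:4])[C:8]1=[CH2:5]`. It has two methylene ends, C4 on C2 and C5 on C8, and C2 and C8 are neighbours in a ring of four carbons. Neither C4 nor C5 carries a substituent. Our second partner is the imine `C/[N:7]=[CH:1]/c1ccoc1`. Here N7 carries a methyl group, C1 carries one hydrogen and a furan ring, and a double bond joins C1 and N7. The furan ring is attached through a ring carbon that has no bond to the ring oxygen, and the drawing puts the methyl group and the furan ring on opposite sides of the double bond.

Now we put the two together: `C1C[C:2](=[CH2:4])[C:8]1=[CH2:5].C/[N:7]=[CH:1]/c1ccoc1>>C[N:7]1[CH2:4][C:2]2=[C:8](CC2)[CH2:5][C@H:1]1c1ccoc1`. C5-C1 forms and C4-N7 forms, and these are the two new bonds. C1-N7 drops to a single bond, C2-C4 drops to a single bond, C5-C8 drops to a single bond, and C8-C2 rises to a double bond. The product `C[N:7]1[CH2:4][C:2]2=[C:8](CC2)[CH2:5][C@H:1]1c1ccoc1` has a new ring of six atoms, N7, C4, C2, C8, C5 and C1, fused to a ring of four carbons that holds C2 and C8. In that product C1 is a stereocentre bearing the furan ring, and N7 still has its methyl group.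

We have one set of bonds and one product. The fork lies in how the partners meet, and the two paths go by the names exo and endo. Each has a transition state in which the reacting atoms form a ring of six atoms.

What would we say from the drawing alone? The forecaster pictured the furan ring lying over the diene on the endo path. It reasoned that a flat ring could stack there with little penalty, and that the bare methylene ends would give it nothing to run into. The forecaster thought that an attraction between that ring and the diene framework should remain. The forecaster expected that the endo path would have the lower barrier. It guessed a figure for the gap as well.

For everything that comes next, unless something else is named, an energy here is an electronic energy at ωB97M-V/def2-TZVP on geometries from B3LYP-D3(BJ)/def2-SVP in the gas phase and a barrier is counted from the separated molecules. The blind forecast that the endo path would have the lower barrier does not hold: the barrier in electronic energy above the separated molecules at ωB97M-V/def2-TZVP//B3LYP-D3(BJ)/def2-SVP in the gas phase on the endo path, 26.6 kcal/mol, is higher than that on the exo path, 23.7 kcal/mol. On the size of the gap, the blind forecast of 1.2 kcal/mol for the gap by which the endo path would lie below the other, both barriers taken in electronic energy above the separated molecules at ωB97M-V/def2-TZVP//B3LYP-D3(BJ)/def2-SVP in the gas phase, came out 4.1 kcal/mol too large.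

Side by side on the board, the barrier in electronic energy above the separated molecules at ωB97M-V/def2-TZVP//B3LYP-D3(BJ)/def2-SVP in the gas phase of the endo path lies 2.9 kcal/mol above that of the exo path. The exo path is favoured over the endo path, of the paths computed. For a second reading of the same pair, the barrier in electronic energy above the separated molecules at B3LYP-D3(BJ)/def2-SVP in the gas phase on the exo path, 15.6 kcal/mol, is lower than that on the endo path, 19.6 kcal/mol. Both paths end in the same product, and the reaction energy in electronic energy between the separate, relaxed molecules of the two sides at ωB97M-V/def2-TZVP//B3LYP-D3(BJ)/def2-SVP in the gas phase on the exo path, -28.1 kcal/mol, and that on the endo path, -28.1 kcal/mol, are about the same.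

Where do the two transition states part company? Bond orders and charges go on the board next, and the charges are IAO charges and the bond orders are of Wiberg's kind, in the IAO basis, at B3LYP-D3(BJ)/def2-SVP. The two paths are about the same in the mean share of their change in bond order that the two forming bonds have made, the charge on C5 and the charge on C4, all at the transition state. We spend our time on what differs between the two.

Take the two new bonds on each path, C4-N7 and C5-C1. How evenly have they come along? At the exo transition state, C4-N7 is further along than C5-C1, and at the endo transition state, C4-N7 is further along than C5-C1. As one measure of that balance, the synchronicity at the endo transition state, 0.62, is larger than that at the exo transition state, 0.44.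

Now we look at the two atoms of the imine double bond, the pair that carries the furan ring and the methyl group. At the carbon end, the charge on C1 at the endo transition state, 0.00 e, is more positive than that at the exo transition state, -0.03 e. At the nitrogen end, the charge on N7 at the exo transition state, -0.17 e, is more positive than that at the endo transition state, -0.21 e. Does the charge on N7 at the transition state go along with the barrier here?

In this pair the lower barrier in electronic energy above the separated molecules at ωB97M-V/def2-TZVP//B3LYP-D3(BJ)/def2-SVP in the gas phase goes with the less negative charge on N7 at the transition state.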